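Look first at what is drawn: `F[C:7]([CH:3]=[CH2:8])=[CH2:2].COC(=O)C[CH:6]=[O:9]>>COC(=O)C[C@@H:6]1[CH2:8][CH:3]=[C:7](F)[CH2:2][O:9]1`. Fluorine sits on C7, inside the four-carbon chain C2, C7, C3, C8. On the other molecule, C6 carries a hydrogen and the oxygen O9. C6 also carries a methylene that leads on to the ester group.

As drawn, from left to right, this step is a hetero-Diels-Alder reaction of a diene with a heterodienophile.

What must change? You can read that off the two sides. Two bonds form: C8-C6 closes as a new bond, and C2-O9 closes as a new bond. C3-C7 rises to a double bond. C8-C3 drops to a single bond. C7-C2 drops to a single bond. C6-O9 drops to a single bond. The product has a six-membered ring with O9 in it and fluorine still on C7.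

How high should the climb be? The forecaster judged that the fluorine on C7 would disturb the diene only mildly. The forecaster reasoned that the ester group would pull electrons from the carbonyl through the saturated carbon. That pull should make the aldehyde a somewhat better acceptor than a plain alkyl aldehyde and should lower the barrier a little.

And what should the reaction give back? The forecaster reasoned that the step would trade two pi bonds for two sigma bonds. The carbon-oxygen pi bond lost should be strong, and the new ether link should leave the step giving back less than an all-carbon cycloaddition would.

Now to the calculation, with one convention first: unless the sentence names something else, read every energy as electronic energy at ωB97M-V/def2-TZVP on geometries from B3LYP-D3(BJ)/def2-SVP in the gas phase and every barrier as measured from the separated molecules. For this saddle point you get a 27.0 kcal/mol barrier at ωB97M-V/def2-TZVP//B3LYP-D3(BJ)/def2-SVP in the gas phase, in electronic energy, above the separated molecules. The blind forecast of 27.0 kcal/mol for the barrier in electronic energy above the separated molecules at ωB97M-V/def2-TZVP//B3LYP-D3(BJ)/def2-SVP in the gas phase turned out exactly right, which counts as a hit.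

Is that the one possible figure? Keep the structures and vary the method: on the geometries optimised at B3LYP-D3(BJ)/def2-SVP, the saddle point's and those of the minima on both sides, the barrier in electronic energy above the separated molecules in the gas phase comes to 21.1 kcal/mol at B3LYP-D3(BJ)/def2-SVP, 26.9 kcal/mol at M06-2X/def2-TZVP, 26.4 kcal/mol at ωB97X-D/6-311+G(d,p), 27.9 kcal/mol at ωB97X-D/def2-TZVP and 27.0 kcal/mol at ωB97M-V/def2-TZVP. Take the shifts one at a time. Set against B3LYP-D3(BJ)/def2-SVP, M06-2X/def2-TZVP//B3LYP-D3(BJ)/def2-SVP raises the barrier, counted from the separated molecules, by 5.8 kcal/mol; both barriers are in electronic energy in the gas phase. Next, set against B3LYP-D3(BJ)/def2-SVP, ωB97X-D/6-311+G(d,p)//B3LYP-D3(BJ)/def2-SVP raises the barrier, counted from the separated molecules, by 5.3 kcal/mol; both barriers are in electronic energy in the gas phase. Finally, set against B3LYP-D3(BJ)/def2-SVP, ωB97X-D/def2-TZVP//B3LYP-D3(BJ)/def2-SVP raises the barrier, counted from the separated molecules, by 6.8 kcal/mol; both barriers are in electronic energy in the gas phase.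

Where does the step lead? The step yields a -28.1 kcal/mol reaction energy at ωB97M-V/def2-TZVP//B3LYP-D3(BJ)/def2-SVP in the gas phase, in electronic energy, between the separate, relaxed molecules of the two sides. The blind forecast of -27.0 kcal/mol for the reaction energy in electronic energy between the separate, relaxed molecules of the two sides at ωB97M-V/def2-TZVP//B3LYP-D3(BJ)/def2-SVP in the gas phase turned out 1.1 kcal/mol too high, which counts as a hit. Then comes a -23.2 kcal/mol reaction energy at ωB97M-V/def2-TZVP//B3LYP-D3(BJ)/def2-SVP in the gas phase, in electronic energy, between the minima at the two ends of the path. Beside it stands a -20.7 kcal/mol reaction energy at B3LYP-D3(BJ)/def2-SVP in the gas phase, in electronic energy, between the minima at the two ends of the path.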